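`CC[N:3]=[N+:1]=[N-:7].C[C:9](C=O)=[CH2:5]>>CC[N:3]1[N:1]=[N:7][CH2:5][C@@:9]1(C)C=O`

`CC[N:3]=[N+:1]=[N-:7].CCO[C:9](C)=[CH2:5]>>CCO[C@@:9]1(C)[N:3](CC)[N:1]=[N:7][CH2:5]1`

The two reactions drawn here belong to one class: read from left to right, each is a 1,3-dipolar cycloaddition of an azide to an alkene.

The formyl member and the ethoxy member share one reactant, ethyl azide, a chain of three nitrogen atoms in which N3 carries the ethyl group, N1 the positive formal charge and N7 the negative one. They also share part of the alkene: a terminal methylene carbon, C5, double-bonded to C9, which bears a methyl group. In each member N3-C9 forms and N7-C5 forms, so the two end atoms of the azide join the two alkene carbons. C9-C5 drops to a single bond, and N3-N1 drops to a single bond. No connection between atoms is lost in the drawing. The one group that differs is the second substituent on C9. In the formyl member this is a formyl group, attached through its carbon, which makes the alkene methacrolein; in the ethoxy member it is an ethoxy group, attached through its oxygen. Either way the group stands directly on an atom that receives a new bond, the atom that meets N3. The products are five-membered rings of N3, N1, N7, C5 and C9, with N1-N7 drawn as the ring's double bond and with no formal charges. C9 in each product is a stereocentre holding N3, C5, the methyl group and the varied group.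

For either member a barrier is the height above the separated molecules; gaps of 1.0 kcal/mol or less are left uncalled; the geometries come from B3LYP-D3(BJ)/def2-SVP for both levels; all barriers here are electronic energies in the gas phase.

At B3LYP-D3(BJ)/def2-SVP the calculation gives 11.3 kcal/mol for the formyl member and 14.7 kcal/mol for the ethoxy member; the gap is 3.4 kcal/mol, and the lower barrier is the formyl member's.

At ωB97M-V/def2-TZVP one finds a barrier of 17.8 kcal/mol for the formyl member and of 21.5 kcal/mol for the ethoxy member: the two lie 3.7 kcal/mol apart, and the formyl member has the lower barrier.

Going from B3LYP-D3(BJ)/def2-SVP to ωB97M-V/def2-TZVP, the barrier of the formyl member moves by +6.5 kcal/mol, that of the ethoxy member by +6.8 kcal/mol: the gap (the ethoxy member's barrier less the formyl member's) goes from +3.4 kcal/mol to +3.7 kcal/mol and so moves by 0.3 kcal/mol.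

With 490 pairs of 505 reactions of this class counted, the sizes of the moves have these medians: 6.2 kcal/mol for a barrier, 0.4 kcal/mol for a gap; for eight of ten gaps the move is 0.8 kcal/mol or less; the order that is called at B3LYP-D3(BJ)/def2-SVP, in 278 pairs, stands at ωB97M-V/def2-TZVP in 240, is turned round in none and is too close to call in 38; this pair is among those counted.

Where a further pair of the class comes in, the gap at ωB97M-V/def2-TZVP is usually found within 0.8 kcal/mol of the gap at B3LYP-D3(BJ)/def2-SVP; against a gap's 0.4 kcal/mol, a barrier's own median move is 6.2 kcal/mol: twice as much or more; none of these numbers says how accurate either level is.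

With 0.3 kcal/mol, the move of this pair's gap lies within the allowance of 0.8 kcal/mol; the pair's order holds: the formyl member has the lower barrier at B3LYP-D3(BJ)/def2-SVP and at ωB97M-V/def2-TZVP.

How often such an estimate holds was counted on some computed cases of the class; for further cases it may hold less often.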